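How high is the barrier for this step on rhodium? The answer starts with the drawing, which gives the starting complex and the final alkyl: `[RhH:3]<-1(<-[C-:4]#[O+])(<-[C-]#[O+])(<-[P](C(C)(C)C)(C(C)(C)C)C(C)(C)C)<-[CH2:5]=[CH:1]1[C@H]1[C@@H](N=C(O1)/C=C/c1ccccc1)S>>[Rh:3](<-[C-:4]#[O+])(<-[C-]#[O+])(<-[P](C(C)(C)C)(C(C)(C)C)C(C)(C)C)[C@@H:1]([CH3:5])[C@@H]1OC(=N[C@H]1S)/C=C/c1ccccc1`

What happens here is a hydride shift from rhodium to the end carbon of a bound alkene.

At the start Rh3 holds tri-tert-butylphosphine and two carbon monoxide ligands, and H3 and the side-on alkene C1-C5 complete the set around the metal. C1 carries a ring holding oxygen and nitrogen; a ring carbon next to the attachment point bears a sulfur with its hydrogen, and the ring carbon between oxygen and nitrogen bears a styryl arm.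

The source of both energies and geometries is a neural network potential, OrbMol v2.

By the drawing, C5-H3 forms, and Rh3-H3 and Rh3-C5 break. In the final form Rh3 sits on C1 alone, C5 ends as a methyl group, and the phosphine and carbonyls stay on the metal. The alkene starts turned across the bond from Rh3 to H3 and must line up on the way. Forms with the ligands rearranged were not computed.

The forecaster, given a note on the starting form, the drawing and the kind of step but no number, reasoned that the metal began saturated with electrons and would end as an electron-poor alkyl, giving up a donor contact without gaining a new ligand. It held that bringing the alkene into the plane of the metal-hydrogen bond would cost energy, as the metal's electron donation into the alkene weakened and the alkene moved toward the crowded ligands. With that turn and the hydrogen transfer both inside the climb, it judged the barrier moderate, above that of a hydride alkene complex already in line. It weighed the relief the phosphine gained from losing a contact against the crowding of a secondary alkyl at C1 beside the tert-butyl groups, and it set the new carbon-hydrogen bond against the lost alkene hold. A weak contact from sulfur or nitrogen seemed of limited help, so it settled on a mildly downhill change. At the transition state it pictured H3 still firmly on the metal and the bond from C5 to H3 still long, a fairly early, hydride-like transfer.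

OrbMol v2 was fitted to ωB97M-V/def2-TZVPD; a small network taught at that level on like steps corrected the electronic energies.

Electronic energies contain no zero-point energy, and a hydrogen moves in this step.

Values are gas-phase electronic energy, measured from the starting form.

The calculation puts the step at a 13.7 kcal/mol barrier.

The barrier is that of a single initial conformer.

The forecast of 13.0 kcal/mol for the barrier ended up 0.7 kcal/mol too low. Counted from the start, the final form is 1.6 kcal/mol lower, which leaves a return barrier of 15.3 kcal/mol. The guess of -3.0 kcal/mol for end minus start lay 1.4 kcal/mol too low.

The geometry follows H3 on its path from Rh3 to C5. Rh3-H3 is 1.54 Å in the starting form and 1.61 Å at the top of the barrier. On Rh3-H3 at the saddle point the forecaster gave 1.63 Å, which is 0.02 Å too long. C5-H3 moves from 1.56 Å at the top of the barrier to 1.09 Å in the final form. The guess of 1.70 Å for C5-H3 at the saddle ended up 0.14 Å too long.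

The alkene and the metal complete the picture. Rh3-C5 is 2.28 Å at the top of the barrier, and Rh3-C1 stands at 2.22 Å at the top of the barrier. C1-C5 passes from 1.39 Å in the starting form to 1.42 Å at the top of the barrier and to 1.54 Å in the final form. Rh3-C4 runs from 1.92 Å in the starting form to 1.98 Å at the top of the barrier. At the top of the barrier the angle C1-Rh3-H3 comes to 77°.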